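`COC(=O)C[N-:3]/[N+:6](C)=[N:4]/C.C[CH:2]=[CH2:1]`

The question is what a methylene group set between N3 and the ester does to the barrier when the dipole adds to propene. In the (methoxycarbonyl)methyl member, `COC(=O)C[N-:3]/[N+:6](C)=[N:4]/C.C[CH:2]=[CH2:1]>>COC(=O)C[N:3]1[N:6](C)[N:4](C)[CH2:1][C@@H:2]1C`, N3 carries a methylene group and the ester hangs on that methylene. In the methoxycarbonyl member, `COC(=O)[N-:3]/[N+:6](C)=[N:4]/C.C[CH:2]=[CH2:1]>>COC(=O)[N:3]1[N:6](C)[N:4](C)[CH2:1][C@@H:2]1C`, the ester carbonyl carbon sits directly on N3. The rest is the same in both: N3 has the formal negative charge, N6 has the formal positive charge and is double-bonded to N4, and N4 and N6 each carry a methyl group. Propene brings C1, its methylene end, and C2, which bears the methyl group. N4-C1 and N3-C2 are the two new bonds, and they close a five-membered ring of N3, N6, N4, C1 and C2. The group that is changed sits on N3, an atom that gains a bond.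

From these structures the forecaster expected the filled orbital of the dipole to govern the addition to propene. It reasoned that a carbonyl bonded straight to N3 would delocalise the negative charge and stabilise the starting dipole. It argued that the methylene group would insulate the ester from N3 in the (methoxycarbonyl)methyl member. N3 should then keep its full nucleophilic character. The forecaster concluded that the (methoxycarbonyl)methyl member would have the lower barrier, and it guessed a size for the gap.

Energies are given in electronic energy at ωB97M-V/def2-TZVP//B3LYP-D3(BJ)/def2-SVP in the gas phase, unless something else is named, and a barrier is counted from the separated molecules. The blind forecast that the (methoxycarbonyl)methyl member would have the lower barrier does not hold: the barrier in electronic energy above the separated molecules at ωB97M-V/def2-TZVP//B3LYP-D3(BJ)/def2-SVP in the gas phase for the methoxycarbonyl member, 11.2 kcal/mol, is lower than that for the (methoxycarbonyl)methyl member, 25.4 kcal/mol. Concerning the size of the effect, the blind forecast of 4.0 kcal/mol for the gap by which the (methoxycarbonyl)methyl member would lie below the other, both barriers taken in electronic energy above the separated molecules at ωB97M-V/def2-TZVP//B3LYP-D3(BJ)/def2-SVP in the gas phase, came out 18.2 kcal/mol too large. In the calculation, the barrier in electronic energy above the separated molecules at ωB97M-V/def2-TZVP//B3LYP-D3(BJ)/def2-SVP in the gas phase of the (methoxycarbonyl)methyl member lies 14.2 kcal/mol above that of the methoxycarbonyl member.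

The transition states come next, and the charges are IAO charges and the bond orders are of Wiberg's kind, in the IAO basis, at B3LYP-D3(BJ)/def2-SVP. The group that was changed stands on N3, and the bond to ask about there is N3-C2, read beside N4-C1. With the ester directly on N3, N3-C2 at the transition state of the methoxycarbonyl member, 2.16 Å, is longer than N4-C1, 2.12 Å. With the methylene group on N3, N4-C1 at the transition state of the (methoxycarbonyl)methyl member, 2.11 Å, and N3-C2, 2.14 Å, are about the same, and N4-C1 and N3-C2 are about equally far along at the transition state of the (methoxycarbonyl)methyl member. Set side by side, the two members are about the same in the N4-C1 distance, the N3-C2 distance, the charge on N3 and the charge on C1, all at the transition state. Along the path, the transition state is early in both members. The step ends at the ring in both members, and the reaction energy in electronic energy between the separate, relaxed molecules of the two sides at ωB97M-V/def2-TZVP//B3LYP-D3(BJ)/def2-SVP in the gas phase for the (methoxycarbonyl)methyl member, -34.0 kcal/mol, is higher than that for the methoxycarbonyl member, -42.2 kcal/mol.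

Two reacting atoms carry different charges in the two members, N4 and C2. On the nitrogen that bonds to C1, the charge on N4 at the transition state of the (methoxycarbonyl)methyl member, -0.21 e, is more negative than that at the transition state of the methoxycarbonyl member, -0.17 e. On the carbon that bears the methyl group, the charge on C2 at the transition state of the methoxycarbonyl member, -0.06 e, is more positive than that at the transition state of the (methoxycarbonyl)methyl member, -0.10 e. Does the charge on C2 go along with the barrier here?

In this pair the lower barrier in electronic energy above the separated molecules at ωB97M-V/def2-TZVP//B3LYP-D3(BJ)/def2-SVP in the gas phase goes with the less negative charge on C2 at the transition state.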